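Looking at `Clc1ccc(/[CH:3]=[S+:9]/[O-:5])cc1.CS[C:8]#[CH:6]>>CS[C:8]1=[CH:6][O:5][S:9][C@H:3]1c1ccc(Cl)cc1`, the forecaster thought of the sulfine as a three-atom unit with C3 and O5 at its ends and S9 in the middle. As drawn, from left to right, this step is a 1,3-dipolar cycloaddition of a sulfine (a thiocarbonyl oxide) to an alkyne. Partner A is `[O-:5]/[S+:9]=[CH:3]/c1ccc(Cl)cc1`, which bears C3, O5 and S9, and partner B is `[CH:6]#[C:8]SC`, which bears C6 and C8.

The drawing settles the connections. The chlorophenyl ring stands on C3, the methylthio group stands on C8, and C6 carries only a hydrogen. C3-C8 and O5-C6 are the two new bonds, and they close a five-membered ring of C3, C8, C6, O5 and S9. C3-S9 drops to a single bond, and the triple bond between C8 and C6 ends up as a double bond.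

The forecaster reasoned that C3 would be the electrophilic end of the sulfine because it stood next to the positively charged sulfur. O5 was expected to be the electron-rich end. The forecaster reasoned that the methylthio group would donate its lone pair into the triple bond and that it could stabilise positive character at C8. The forecaster expected the pairing of C3 with C8 to bring that carbon-carbon bond closer to completion at the transition state than the oxygen-carbon bond. The shorter distance was expected for C3-C8, with O5-C6 noticeably longer. The forecaster thought an alkyne would be stiff and would gain little from bending toward the sulfine. It argued that the polar match between the two partners would bring the barrier down somewhat from that of a plain hydrocarbon alkyne. The forecaster reasoned that the step would release energy because two sigma bonds would form at the cost of pi bonds. It concluded that the transition state would be central.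

Now to the saddle point itself, beginning with the distances between the reacting ends. The optimised structure has C3-C8 measuring 2.33 Å at the transition state. The forecast of 2.15 Å for C3-C8 is 0.18 Å shorter than the calculated value. At the oxygen end of the new ring the structure shows O5-C6 measuring 2.04 Å. The forecast of 2.35 Å for O5-C6 is 0.31 Å longer than the calculated value. The closed ring has C3-C8 measuring 1.52 Å at the product end of the path and O5-C6 measuring 1.36 Å.

The next question is how high the climb is. For the energies that come now, barriers are counted from the complex of the two partners; unless something else is named they are given in electronic energy with zero-point energy, in the gas phase, at ωB97M-V/def2-TZVP//B3LYP-D3(BJ)/def2-SVP. Of the two ways the frontier orbitals of the partners can pair up, the gap from the HOMO of partner B to the LUMO of partner A at B3LYP-D3(BJ)/def2-SVP, 3.4 eV, is smaller than the gap from the HOMO of partner A to the LUMO of partner B at B3LYP-D3(BJ)/def2-SVP, 6.2 eV. Both partners have to change shape to reach the saddle point, and the cost of that comes next. The electronic distortion energy of partner A at B3LYP-D3(BJ)/def2-SVP in the gas phase, 9.2 kcal/mol, and that of partner B, 9.4 kcal/mol, are about the same. The 9.2 kcal/mol of electronic energy to distort partner A, the 9.4 kcal/mol of electronic energy to distort partner B and the electronic interaction energy of -11.8 kcal/mol between them add up to the barrier of 6.8 kcal/mol in electronic energy above the separated molecules at B3LYP-D3(BJ)/def2-SVP in the gas phase. The main figure for the step is a barrier of 22.3 kcal/mol in electronic energy with zero-point energy above the complex of the two partners at ωB97M-V/def2-TZVP//B3LYP-D3(BJ)/def2-SVP in the gas phase. The blind forecast of 20.0 kcal/mol for the barrier in electronic energy with zero-point energy above the complex of the two partners at ωB97M-V/def2-TZVP//B3LYP-D3(BJ)/def2-SVP in the gas phase lies 2.3 kcal/mol under the calculated value. Across the whole path the calculation has a reaction energy of -42.3 kcal/mol in electronic energy with zero-point energy between the minima at the two ends of the path at ωB97M-V/def2-TZVP//B3LYP-D3(BJ)/def2-SVP in the gas phase.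

That leaves the look of the saddle point. The path has a single stage. By bond order is meant the Wiberg bond order in the IAO basis, by charge the IAO charge, at B3LYP-D3(BJ)/def2-SVP. The two new bonds carry a bond order of 0.28 for C3-C8 at the transition state and a bond order of 0.35 for O5-C6. The other three changing bonds stand at a bond order of 1.31 for C3-S9, a bond order of 2.39 for C8-C6 and a bond order of 1.14 for O5-S9. Set against the whole change between the two ends of the path, C3-C8 stands at 28% of its change in bond order, and O5-C6 stands at 31% of its change in bond order. O5-C6 and C3-C8 are about equally far along at the transition state, and on average the two forming bonds stand at 30% of their change in bond order at the transition state. The blind forecast that the transition state would be central does not hold: the transition state is early.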